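Both paths start from the same two molecules, and we draw those on the board. On the left stands `C[C:6](C)=[S+:1][O-:9]`: C6 carries two methyl groups and a double bond to S1, S1 carries the positive charge, and O9, bonded to S1, carries the negative one. On the right stands `COC[C:2]#[CH:3]`: a triple bond C2-C3, with the methoxymethyl group on C2 and a hydrogen on C3.

The paths share a plan as well. The two outer atoms of the chain C6, S1, O9 each take one carbon of the triple bond. Two bonds form, a ring of five atoms closes, and in the same step C6-S1 drops to a single bond. C2-C3 is drawn triple at the start and double in the ring. Both formal charges are gone from the drawn product.

The fork lies in which end of the chain goes to which carbon. On the substituted carbon at oxygen path, `C[C:6](C)=[S+:1][O-:9].COC[C:2]#[CH:3]>>COC[C:2]1=[CH:3][C:6](C)(C)[S:1][O:9]1`, C6-C3 forms and O9-C2 forms, giving `COC[C:2]1=[CH:3][C:6](C)(C)[S:1][O:9]1`. Walking round that ring, we pass C2, C3, C6, S1, O9 and come back to C2. On the substituted carbon at carbon path, `C[C:6](C)=[S+:1][O-:9].COC[C:2]#[CH:3]>>COC[C:2]1=[CH:3][O:9][S:1][C:6]1(C)C`, C6-C2 forms and O9-C3 forms, giving `COC[C:2]1=[CH:3][O:9][S:1][C:6]1(C)C`. Round this ring we pass C2, C3, O9, S1, C6 and come back to C2. The carbon with the methoxymethyl group is bonded to oxygen in the one ring and to the carbon with the two methyl groups in the other.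

What stays open? How far has each new bond come at each transition state? How high does each transition state stand? Do the two new bonds keep level on each path?

We want a yardstick for the bonds, and the bond orders are of Wiberg's kind, in the IAO basis, at B3LYP-D3(BJ)/def2-SVP. We take the substituted carbon at oxygen path, with its ring of five reacting atoms at the transition state, and ask of each new bond how far it has come. C6-C3 has covered 37% of the way to its product bond order at the transition state of the substituted carbon at oxygen path. Beside that, O9-C2 has covered 24% of the way to its product bond order. The substituted carbon at carbon path also has a ring of five reacting atoms at its transition state, and we ask the same of its two new bonds. C6-C2 has covered 31% of the way to its product bond order at the transition state of the substituted carbon at carbon path, and O9-C3 has covered 31% of the way to its product bond order.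

Now we turn to the energies, and the setting, unless another is named: electronic energy, ωB97M-V/def2-TZVP//B3LYP-D3(BJ)/def2-SVP, the gas phase, with a barrier measured from the separated molecules. How high are the two barriers? From the substituted carbon at oxygen path to the substituted carbon at carbon path the barrier in electronic energy above the separated molecules at ωB97M-V/def2-TZVP//B3LYP-D3(BJ)/def2-SVP in the gas phase goes up by 2.5 kcal/mol, from 21.7 kcal/mol to 24.2 kcal/mol. With those two numbers on the board, the substituted carbon at oxygen path is favoured over the substituted carbon at carbon path, of the paths computed.

Where do the two transition states differ, and where do they match? We begin with the overall progress of the forming pair. The mean share of their change in bond order that the two forming bonds have made at the transition state of the substituted carbon at oxygen path, 31%, and that at the transition state of the substituted carbon at carbon path, 31%, are about the same. And their place along the path? The transition state is early in both paths. What about the balance between the two new bonds? The synchronicity at the transition state of the substituted carbon at carbon path, 0.99, is larger than that at the transition state of the substituted carbon at oxygen path, 0.79, and at the transition state of the substituted carbon at carbon path, C6-C2 and O9-C3 are about equally far along.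

Now the two rings themselves, set against the starting pair. The reaction energy in electronic energy between the separate, relaxed molecules of the two sides at ωB97M-V/def2-TZVP//B3LYP-D3(BJ)/def2-SVP in the gas phase on the substituted carbon at oxygen path, -49.8 kcal/mol, and that on the substituted carbon at carbon path, -49.2 kcal/mol, are about the same.

One line remains for the board, from the level of the geometries. The barrier in electronic energy above the separated molecules at B3LYP-D3(BJ)/def2-SVP in the gas phase on the substituted carbon at carbon path, 14.2 kcal/mol, is higher than that on the substituted carbon at oxygen path, 12.0 kcal/mol.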